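Read from the drawn structure, the reactant `[CH2:8]=[CH:6][CH2:7][O:2][c:1]1[cH:9][cH:11][cH:3]c(N(C)C)c1` is an allyl aryl ether. The ether oxygen O2 sits on ring carbon C1 and carries the allyl chain through the methylene carbon C7; C7 is joined to C6, and C6 bears the terminal methylene C8. Next to C1 in the six-membered ring lies C9, which carries a hydrogen, and beyond it come C11 and C3. A dimethylamino group stands on the ring carbon adjacent to C3, so that one unlabelled ring carbon separates it from C1. The labelled reaction is `CN(C)c1c[c:1]([O:2][CH2:7][CH:6]=[CH2:8])[cH:9][cH:11][cH:3]1>>CN(C)C1=C[C:1](=[O:2])[C@H:9]([CH2:8][CH:6]=[CH2:7])[CH:11]=[CH:3]1`.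

In the product `[CH2:7]=[CH:6][CH2:8][C@@H:9]1[CH:11]=[CH:3]C(N(C)C)=C[C:1]1=[O:2]` the allyl chain is attached through its other end. The C9-C8 bond forms and the O2-C7 bond breaks. C1-O2 rises to a double bond, giving a ketone, and C7-C6 rises to a double bond, while C6-C8 drops to a single bond. C9 becomes a stereocentre that still holds its hydrogen, and the ring is drawn as a cyclohexadienone with the dimethylamino group on one of its double bonds. At the saddle point, six of the eight labelled atoms form a ring of boat shape, and one changing bond lies outside that ring.

The saddle point and the minima on both sides were optimised at B3LYP-D3(BJ)/def2-SVP; every other level enters as a single point on those geometries. Two questions are open. How high is the barrier of this step? By how much does the number differ when another level evaluates the same structures? As a convention for what comes next, the level is B3LYP-D3(BJ)/def2-SVP in the gas phase and the energies are given in electronic energy, unless something else is named; a barrier is counted from the reactant at its lowest located minimum.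

The shifts are taken one level after another, beginning with the level that keeps the basis set of the geometries. In electronic energy in the gas phase, the change from B3LYP-D3(BJ)/def2-SVP to PBE0-D3(BJ)/def2-SVP//B3LYP-D3(BJ)/def2-SVP raises the barrier, counted from the reactant at its lowest located minimum, by 3.7 kcal/mol. With the triple-zeta basis set under the same name, in electronic energy in the gas phase, the change from B3LYP-D3(BJ)/def2-SVP to PBE0-D3(BJ)/def2-TZVP//B3LYP-D3(BJ)/def2-SVP raises the barrier, counted from the reactant at its lowest located minimum, by 1.6 kcal/mol. Two range-separated levels remain. In electronic energy in the gas phase, the change from B3LYP-D3(BJ)/def2-SVP to ωB97M-V/def2-TZVP//B3LYP-D3(BJ)/def2-SVP raises the barrier, counted from the reactant at its lowest located minimum, by 6.8 kcal/mol. In electronic energy in the gas phase, the change from B3LYP-D3(BJ)/def2-SVP to ωB97X-D/def2-TZVP//B3LYP-D3(BJ)/def2-SVP raises the barrier, counted from the reactant at its lowest located minimum, by 6.4 kcal/mol.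

What these statements cover is one saddle point and five levels, and nothing beyond that. As for the barriers themselves, in the same order of levels, on the geometries optimised at B3LYP-D3(BJ)/def2-SVP, the saddle point's and those of the minima on both sides, the barrier in electronic energy above the reactant at its lowest located minimum in the gas phase comes to 36.4 kcal/mol at B3LYP-D3(BJ)/def2-SVP, 40.1 kcal/mol at PBE0-D3(BJ)/def2-SVP, 38.0 kcal/mol at PBE0-D3(BJ)/def2-TZVP, 43.2 kcal/mol at ωB97M-V/def2-TZVP and 42.8 kcal/mol at ωB97X-D/def2-TZVP.

The reaction energy is a separate matter, since it involves only the two minima. For the ether and the dienone the optimisation level yields a reaction energy in electronic energy between the separate, relaxed molecules of the two sides at B3LYP-D3(BJ)/def2-SVP in the gas phase that comes to 4.6 kcal/mol. The single points with the first alternative give a reaction energy in electronic energy between the separate, relaxed molecules of the two sides at PBE0-D3(BJ)/def2-SVP//B3LYP-D3(BJ)/def2-SVP in the gas phase that comes to 4.1 kcal/mol. Its triple-zeta counterpart returns a reaction energy in electronic energy between the separate, relaxed molecules of the two sides at PBE0-D3(BJ)/def2-TZVP//B3LYP-D3(BJ)/def2-SVP in the gas phase that comes to 3.0 kcal/mol. Next in the series stands a reaction energy in electronic energy between the separate, relaxed molecules of the two sides at ωB97M-V/def2-TZVP//B3LYP-D3(BJ)/def2-SVP in the gas phase that comes to 3.2 kcal/mol. The series closes with a reaction energy in electronic energy between the separate, relaxed molecules of the two sides at ωB97X-D/def2-TZVP//B3LYP-D3(BJ)/def2-SVP in the gas phase that comes to 2.4 kcal/mol.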